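`C/[CH:7]=[CH:5]/[CH:8]=[CH2:1].Brc1ccc(C[CH:4]=[O:3])cc1`

I start with what stays put. The aldehyde `O=CCc1ccc(Br)cc1` is the same in both reactions. The four-carbon chain of the diene, C1, C8, C5 and C7, is the same too. Here is the methyl reaction: `C/[CH:7]=[CH:5]/[CH:8]=[CH2:1].Brc1ccc(C[CH:4]=[O:3])cc1>>C[C@H:7]1[CH:5]=[CH:8][CH2:1][O:3][C@@H:4]1Cc1ccc(Br)cc1`. And here is the nitro one: `O=[N+]([O-])/[CH:7]=[CH:5]/[CH:8]=[CH2:1].Brc1ccc(C[CH:4]=[O:3])cc1>>O=[N+]([O-])[C@H:7]1[CH:5]=[CH:8][CH2:1][O:3][C@@H:4]1Cc1ccc(Br)cc1`.

In each, C7-C4 forms and C1-O3 forms, and a ring of six atoms closes. C4-O3 drops to a single bond. C7-C5 and C8-C1 drop to single bonds, and C5-C8 rises to a double bond. Now the one change. It is the group on C7, methyl in one diene and nitro in the other. C7 is an atom that takes on a new bond, so the change sits directly on a reacting atom.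

That gives me my questions. What happens to the barrier? How far do the new bonds get? Where does charge sit on the reacting atoms? Where does the step end?

The barrier comes first, and I fix the convention for it: energies are given in electronic energy at ωB97M-V/def2-TZVP//B3LYP-D3(BJ)/def2-SVP in the gas phase and a barrier is counted from the separated molecules, unless something else is named. The members are compared by their exo transition states, and the endo ones are left out. From the methyl member to the nitro member the barrier in electronic energy above the separated molecules at ωB97M-V/def2-TZVP//B3LYP-D3(BJ)/def2-SVP in the gas phase goes down by 5.2 kcal/mol, from 25.7 kcal/mol to 20.5 kcal/mol.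

Now I go to the transition states. The bond orders are of Wiberg's kind, in the IAO basis and the charges are IAO charges, at B3LYP-D3(BJ)/def2-SVP. The bond on the changed atom is C7-C4. I ask about it, then about C1-O3. How far has each come, and what charge does C7 carry? The two members are about the same in the mean share of their change in bond order that the two forming bonds have made and the charge on C7, all at the transition state.

I turn to the nitro member alone. How do its two new bonds stand against each other? C1-O3 and C7-C4 are about equally far along at the transition state of the nitro member. How evenly do the bonds change in each member? Here I have a synchronicity of 0.92 at the transition state of the methyl member, beside a synchronicity of 0.97 at the transition state of the nitro member. And where on the path does the saddle point sit? The transition state is central in both members.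

Next come the atoms at the far ends of the new bonds. C4 is the partner of C7. The charge on C4 at the transition state of the methyl member, 0.15 e, is more negative than that at the transition state of the nitro member, 0.18 e. O3 is the partner of C1, and I take it next. The charge on O3 at the transition state of the nitro member, -0.41 e, is more positive than that at the transition state of the methyl member, -0.44 e. Then C1 itself. The charge on C1 at the transition state of the nitro member, -0.09 e, is more positive than that at the transition state of the methyl member, -0.12 e.

Where does the step end? The reaction energy in electronic energy between the separate, relaxed molecules of the two sides at ωB97M-V/def2-TZVP//B3LYP-D3(BJ)/def2-SVP in the gas phase for the nitro member, -29.5 kcal/mol, is lower than that for the methyl member, -27.5 kcal/mol.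

I take one more look at the two barriers. The barrier in electronic energy above the separated molecules at B3LYP-D3(BJ)/def2-SVP in the gas phase for the nitro member, 13.6 kcal/mol, is lower than that for the methyl member, 19.5 kcal/mol.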